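Two molecules go into every path here: the dipole `C/[CH:5]=[N+:6](/C)[O-:4]` and the imine `C/[N:1]=[CH:7]/CC(F)F`. The dipole carries a positive charge on N6 and a negative charge on O4, and C5 is the carbon of its C5-N6 double bond. The imine has a double bond between N1 and C7, with a methyl group on N1 and a difluoroethyl chain on C7. The three atoms O4, N6 and C5 add across that double bond, and each drawn product is a ring of five atoms. The paths differ in which end meets which, and in the shape of the transition state.

On path 4 the drawn reaction is `C/[CH:5]=[N+:6](/C)[O-:4].C/[N:1]=[CH:7]/CC(F)F>>C[C@H:5]1[N:6](C)[O:4][N:1](C)[C@@H:7]1CC(F)F`: C5-C7 forms and O4-N1 forms. For path 3 and for path 4 alike: this way round is one of two ways in which these two partners could add; calculation alone does not settle which way such partners take in an experiment. Path 3 joins the same atoms and ends in `C[C@@H:5]1[C@H:7](CC(F)F)[N:1](C)[O:4][N:6]1C`, with the other arrangement at C7. Paths 2 and 1 go the other way round. Path 2 is drawn as `C/[CH:5]=[N+:6](/C)[O-:4].C/[N:1]=[CH:7]/CC(F)F>>C[C@H:5]1[N:6](C)[O:4][C@H:7](CC(F)F)[N:1]1C`: here C5-N1 forms and O4-C7 forms. Path 1 joins the same atoms and ends in `C[C@@H:5]1[N:6](C)[O:4][C@H:7](CC(F)F)[N:1]1C`, with the other arrangement at C5. On each of the four paths C5-N6 drops to a single bond, and so does C7-N1.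

Paths 4 and 2 run through an exo transition state, with the methyl group on N1 pointing away from N6. Paths 3 and 1 run through an endo one, with that methyl group pointing to the side of N6.

That leaves four open questions. What lengths do the new bonds have at each transition state? How high is each barrier? What sets the transition states apart? Does the reaction energy go along with the barrier?

Begin with path 4, where the optimised structure has C5-C7 at 1.91 Å and O4-N1 at 2.17 Å at the transition state of path 4. Bond orders are Wiberg bond orders in the IAO basis, at B3LYP-D3(BJ)/def2-SVP. How far have the two new bonds come here? C5-C7 has covered 58% of the way to its product bond order at the transition state of path 4, and O4-N1 has covered 38% of the way to its product bond order.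

Path 3, the endo partner of path 4, shows C5-C7 at 1.89 Å and O4-N1 at 2.23 Å at the transition state of path 3. On the same count, C5-C7 has covered 59% of the way to its product bond order, and O4-N1 has covered 35% of the way to its product bond order.

Now the other way round, where the carbon end of the dipole meets the nitrogen of the imine. On path 2 the calculation finds C5-N1 at 2.11 Å and O4-C7 at 1.95 Å at the transition state of path 2. There, C5-N1 has covered 40% of the way to its product bond order, and O4-C7 has covered 48% of the way to its product bond order. Path 1, the endo member of this pair, has C5-N1 at 1.96 Å and O4-C7 at 2.12 Å at the transition state of path 1. Here, C5-N1 has covered 46% of the way to its product bond order, and O4-C7 has covered 36% of the way to its product bond order.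

Next comes the height of each barrier. The setting, unless another is named: electronic energy, ωB97M-V/def2-TZVP//B3LYP-D3(BJ)/def2-SVP, the gas phase; a barrier is measured from the separated molecules. In rising order of the barrier in electronic energy above the separated molecules at ωB97M-V/def2-TZVP//B3LYP-D3(BJ)/def2-SVP in the gas phase: path 1, 11.5 kcal/mol; path 2, 19.1 kcal/mol; path 4, 25.2 kcal/mol; path 3, 29.6 kcal/mol. Beside path 2, the barrier in electronic energy above the separated molecules at ωB97M-V/def2-TZVP//B3LYP-D3(BJ)/def2-SVP in the gas phase of path 1 lies 7.6 kcal/mol below that of path 2. Against path 4, the barrier in electronic energy above the separated molecules at ωB97M-V/def2-TZVP//B3LYP-D3(BJ)/def2-SVP in the gas phase of path 1 lies 13.7 kcal/mol below that of path 4. Against path 3, the barrier in electronic energy above the separated molecules at ωB97M-V/def2-TZVP//B3LYP-D3(BJ)/def2-SVP in the gas phase of path 1 lies 18.1 kcal/mol below that of path 3. Path 1 is favoured over path 2, of the paths computed.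

Now to the transition states themselves. On the pair that joins C5 to C7, which new bond has come further? C5-C7 is further along than O4-N1 at the transition state of path 4, and at the transition state of path 3, C5-C7 is further along than O4-N1. Where do the four transition states stand between the start and the product? The transition state is central in all four paths.

Now the reaction energies. In rising order of the reaction energy in electronic energy between the separate, relaxed molecules of the two sides at ωB97M-V/def2-TZVP//B3LYP-D3(BJ)/def2-SVP in the gas phase: path 1, -26.8 kcal/mol; path 2, -24.3 kcal/mol; path 4, 0.7 kcal/mol; path 3, 3.1 kcal/mol. Does the reaction energy go along with the barrier here? Among the four paths, the reaction energy between the separate, relaxed molecules of the two sides rises with the barrier in electronic energy above the separated molecules at ωB97M-V/def2-TZVP//B3LYP-D3(BJ)/def2-SVP in the gas phase.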